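Which bonds have to be made and broken in `C=[C:6](C/[CH:2]=[CH:7]\O)[CH:9]=O>>C=[C:6]1C[CH:2]1[CH:7](O)[CH:9]=O`, and what margin do I keep on the barrier of a further step like it?

In this step, as in every member of its class, two carbon-carbon bonds form, a carbon-carbon bond breaks and a carbon-carbon double bond becomes a single bond; the members are steps that start from one molecule, all from a public data set and recomputed here. The sorting looks at the changing bonds and at which of them share an atom, at nothing beyond in the molecule; the members hold up to 10 non-hydrogen atoms.

C6-C2 and C9-C7 are the bonds to make, and C6-C9 is the bond to break. The reactant is an open-chain enol that also carries an aldehyde group. C6 is a carbon with three neighbours: a terminal methylene group joined to it by a double bond, the aldehyde carbon C9, and a methylene bridge to C2. C2 is joined by a double bond to C7, drawn cis, and C7 bears the hydroxyl group. C2 and C7 each carry one hydrogen, as does C9, whose other bond partner is the aldehyde oxygen. At the saddle point the reacting atoms C6, C2, C7 and C9 form a ring of four atoms. C7-C2 drops to a single bond in the same step. The product is a methylenecyclopropane. New in it is a ring of three carbons: C6, the methylene bridge and C2. C6 now bears the exocyclic double bond and two ring bonds, C2 bears the side chain through C7, and C7 bears the hydroxyl group, a hydrogen and the aldehyde group through C9.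

In this class one molecule passes through the saddle point; level, geometries and harmonic frequencies: B3LYP-D3(BJ)/def2-SVP, gas phase; both barriers count from the minimum at the reactant end of the path. No vibration is ever at rest; what all of them keep at absolute zero is the zero-point energy, and its change enters the barrier. For this step the calculation gives 79.1 kcal/mol in electronic energy and 77.0 kcal/mol with zero-point energy: its correction is -2.1 kcal/mol. Counted over 257 of the class's steps, the correction has a median of -2.0 kcal/mol; the middle four fifths reach from -3.1 kcal/mol to -1.3 kcal/mol; the step told here lies inside that range. On a further step of the class take 2.0 kcal/mol off the electronic barrier and keep a margin of 1.1 kcal/mol: that held in at least four of five counted steps. For this step the median correction gives 77.1 kcal/mol, the computed barrier 77.0 kcal/mol: a gap of 0.1 kcal/mol, inside the margin.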